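Bonds to make and break in `C[Si:3](C)(C)[N:8](c1ccc(Br)cc1)[CH:9]=[O:5]>>C[Si:3](C)(C)[O:5]/[CH:9]=[N:8]/c1ccc(Br)cc1`: Si3-O5 has to form and Si3-N8 has to break. The step drawn here, read from left to right, is a 1,3-shift of a silyl group from nitrogen to oxygen.

Start with the reactant, `C[Si:3](C)(C)[N:8]([CH:9]=[O:5])c1ccc(Br)cc1`, a formamide whose nitrogen N8 carries no hydrogen. N8 has three substituents: the trimethylsilyl group, attached through Si3; a phenyl ring with a bromine para to N8; and the formyl carbon C9. C9 bears one hydrogen and is double-bonded to O5. Si3 bears three methyl groups alongside its bond to N8, which gives it four bonds in all. N8 and O5 are both attached to C9, so the silicon ends up on the atom next but one to where it started, and the connecting chain is N8, C9, O5.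

Four labelled atoms carry the whole change: Si3, N8, C9 and O5. The three methyl groups stay on Si3, the aryl ring with its bromine stays on N8, and the hydrogen stays on C9. Neither side as drawn has a formal charge anywhere. One bond forms and one breaks, and two more change order: N8-C9 rises to a double bond, and C9-O5 drops to a single bond.

What is new in the product, `C[Si:3](C)(C)[O:5]/[CH:9]=[N:8]/c1ccc(Br)cc1`, is the Si3-O5 bond and the double bond between C9 and N8. O5 now bears Si3 and C9, while N8 now bears two substituents, C9 and the aryl ring.

Electronic energies in the gas phase, barriers from the reactant at its lowest located minimum; both levels on geometries from B3LYP-D3(BJ)/def2-SVP. At B3LYP-D3(BJ)/def2-SVP this step's barrier is 20.1 kcal/mol, at ωB97M-V/def2-TZVP 18.5 kcal/mol: a move by -1.6 kcal/mol. That move has a median of -2.1 kcal/mol in its class (92 steps computed alike) and runs from -3.6 kcal/mol to -1.5 kcal/mol in eight of ten: this step lies inside that span. The barrier at B3LYP-D3(BJ)/def2-SVP with the class's median added came within 1.5 kcal/mol of the barrier at ωB97M-V/def2-TZVP in eight of ten or more of these steps: allow for as much on a next step of the class. For this step too the sum came within the allowance: 18.0 kcal/mol, 0.5 kcal/mol from its barrier at ωB97M-V/def2-TZVP; with nothing added the two barriers lie 1.6 kcal/mol apart; this step is itself among the 92 steps counted.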